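`CO/[CH:8]=[CH:2]/CCC/[CH:9]=[C:1](\C(F)(F)F)[CH:6]=[CH2:3]`

Bonds to make and break, starting with the two to make, C3-C8 and C9-C2, and with no pair of atoms coming apart: `CO/[CH:8]=[CH:2]/CCC/[CH:9]=[C:1](\C(F)(F)F)[CH:6]=[CH2:3]>>CO[C@H:8]1[CH2:3][CH:6]=[C:1](C(F)(F)F)[C@H:9]2CCC[C@@H:2]21`.

The step drawn here, read from left to right, is an intramolecular Diels-Alder reaction.

Left side: one open-chain molecule, with two reacting parts joined by a chain of three methylene groups. One part is the four-carbon run C3, C6, C1, C9, with double bonds at C3-C6 and C1-C9 and a single bond at C6-C1. C3 is a bare methylene end, C1 carries the trifluoromethyl group, and C9 carries one end of the chain. The other part is the C8-C2 double bond, with the methoxy group on C8 and the other end of the chain on C2. As drawn, the methoxy group and the chain lie on opposite sides of C8-C2. Across C1-C9, the chain lies on the same side as the trifluoromethyl group.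

Right side: also one molecule, now a six-membered ring fused to a five-membered ring. C3-C8 forms at one end of the four-carbon run and C9-C2 forms at the other. The three methylene groups and the new C9-C2 bond complete the five-membered ring. C8-C2 drops to a single bond. C3-C6 drops to a single bond. C1-C9 drops to a single bond. C6-C1 rises to a double bond. C8, C9 and C2 are stereocentres in the product as drawn. The transition state is trans, with the rings meeting at C9-C2.

The level is B3LYP-D3(BJ)/def2-SVP in the gas phase, for geometries and harmonic frequencies too; in this class one molecule becomes another; the two reaction energies told here are taken between the reactant and the product, each at its lowest located minimum, as the product side's energy less the reactant side's.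

The correction of this step is +3.4 kcal/mol: its reaction energy is -34.7 kcal/mol in electronic energy and -31.3 kcal/mol with zero-point energy.

Every vibration keeps some energy even at absolute zero, its zero-point energy; no molecule is gained or lost here, so the correction reflects stiffer or softer vibrations, not more or fewer of them.

Leaving the class aside and counting all 14,077 computed steps in which one molecule becomes another, none larger than 26 non-hydrogen atoms, 0.0 kcal/mol is the median correction, and from -0.9 kcal/mol to +1.8 kcal/mol lie four in five; so a step of no known class is estimated by its electronic reaction energy unchanged, with 1.8 kcal/mol as the margin.

Counting this class alone, 360 steps give a median correction of +4.1 kcal/mol, four in five between +3.6 kcal/mol and +4.6 kcal/mol; this step lies under that range.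

Knowing the class sharpens the estimate: add 4.1 kcal/mol to the electronic reaction energy of a further step to reach the one with zero-point energy, margin 0.5 kcal/mol (how far that range reaches from its median); it is the correction's spread that the margin measures: how accurate the reaction energy is at this level is another matter.

Worked on this step, the rule by the count of molecules keeps -34.7 kcal/mol; computed: -31.3 kcal/mol; 3.4 kcal/mol apart, outside the count's margin of 1.8 kcal/mol.

With the class's median instead, -34.7 kcal/mol plus 4.1 kcal/mol makes -30.6 kcal/mol, 0.7 kcal/mol away from the computed -31.3 kcal/mol, outside the class's margin of 0.5 kcal/mol; the nearer estimate is the class's.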